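The question is how high the barrier of the step `[H]/[N:2]=[CH:4]/[C:3](C)=[C:6]=[NH:10].O=[CH:5]O>>[H]/[N:10]=[C:6]([C:5](=O)O)/[C:3](C)=[CH:4]\[NH2:2]` stands and what its transition state looks like.

At first sight of the structures the forecaster thought of a concerted cyclic transfer with six atoms in the ring. H5 would move to N2 while C5 would bond to C6. The forecaster reasoned that breaking a carbon-hydrogen bond in a neutral gas-phase cycle would cost real energy. The forecaster expected the barrier to be set by that cost. It judged the step to be clearly exothermic because a weak formyl carbon-hydrogen bond would be exchanged for a strong nitrogen-hydrogen bond and a new carbon-carbon bond. The forecaster reasoned that full conjugation would be retained in the product as well. From that driving force it concluded that the transition state should be central. The forecaster expected the forming C5-C6 bond to be still long at that point. H5 should stand roughly midway between C5 and N2.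

Now the structures as drawn. Partner A is `O=[CH:5]O`, which bears H5 and C5, and partner B is `[H]/[N:2]=[CH:4]/[C:3](C)=[C:6]=[NH:10]`, which bears N2, C3, C4, C6 and N10. C5 carries H5 and the two oxygens of the acid. In partner B the chain runs from N2 through C4 and C3 to C6 and N10, with a methyl group on C3. Two bonds form, C5-C6 and N2-H5, and one breaks, C5-H5. Along the chain N2-C4 drops to a single bond, C3-C4 rises to a double bond and C6-C3 drops to a single bond. C6-N10 is drawn double on both sides and lies outside the ring of six atoms, which holds H5, C5, C6, C3, C4 and N2. In the product C5 hangs on C6 as a carboxylic acid group, N2 bears two hydrogens and N10 keeps its own hydrogen.

With the bonds named, the next thing to settle is the height of the climb. Barriers are counted from the separated molecules; unless something else is named they are given in electronic energy, in the gas phase, at M06-2X/def2-TZVP//B3LYP-D3(BJ)/def2-SVP. For the split into distortion and interaction, the 37.5 kcal/mol of electronic energy to distort partner A, the 14.6 kcal/mol of electronic energy to distort partner B and the electronic interaction energy of -28.4 kcal/mol between them add up to the barrier of 23.7 kcal/mol in electronic energy above the separated molecules at B3LYP-D3(BJ)/def2-SVP in the gas phase. As to the frontier orbitals, the gap from the HOMO of partner A to the LUMO of partner B at B3LYP-D3(BJ)/def2-SVP, 7.3 eV, is larger than the gap from the HOMO of partner B to the LUMO of partner A at B3LYP-D3(BJ)/def2-SVP, 5.9 eV. For the barrier itself, keeping the structures of the saddle point and of the minima on both sides as B3LYP-D3(BJ)/def2-SVP gave them, the barrier in electronic energy above the separated molecules in the gas phase is 23.7 kcal/mol at B3LYP-D3(BJ)/def2-SVP, 31.1 kcal/mol at ωB97M-V/def2-TZVP and 31.5 kcal/mol at M06-2X/def2-TZVP. The blind forecast of 31.0 kcal/mol for the barrier in electronic energy above the separated molecules at M06-2X/def2-TZVP//B3LYP-D3(BJ)/def2-SVP in the gas phase was 0.5 kcal/mol too low, which counts as a hit.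

The geometry of the forming bonds comes next. For C5-C6 the path ends with a C5-C6 distance of 1.52 Å at the product end of the path and passes through a C5-C6 distance of 2.37 Å at the transition state. The forecast of 2.15 Å for C5-C6 was 0.22 Å too short. For N2-H5 the path ends with an N2-H5 distance of 1.02 Å at the product end of the path and passes through an N2-H5 distance of 1.20 Å at the transition state. The forecast of 1.35 Å for N2-H5 was 0.15 Å too long. The bond that breaks, C5-H5, starts from a C5-H5 distance of 1.11 Å at the reactant end of the path and stands at a C5-H5 distance of 1.52 Å at the transition state. H5 thus stands nearer to N2 than the forecaster's guess of roughly midway had placed it. The optimised structure carries a single imaginary frequency of 1105i cm-1. Of the stretching of the three forming and breaking bonds in the imaginary mode, C5-H5 makes up 56%; of the stretching of the three forming and breaking bonds in the imaginary mode, N2-H5 makes up 42%; of the stretching of the three forming and breaking bonds in the imaginary mode, C5-C6 makes up 2%.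

The electrons are the remaining matter. Bond orders are Wiberg bond orders in the IAO basis and charges are IAO charges, at B3LYP-D3(BJ)/def2-SVP. The three bonds that form or break have a C5-C6 bond order of 0.19 at the transition state, an N2-H5 bond order of 0.54 and a C5-H5 bond order of 0.34. At the N2 end of the chain there is an N2-C4 bond order of 1.49 beside a C3-C4 bond order of 1.34. At the N10 end there is a C6-C3 bond order of 1.37 beside a C6-N10 bond order of 2.16. Between the partners, partner A has taken up 0.15 e of charge at the transition state, and partner B has given up 0.15 e of charge at the transition state.

What remains is how far each bond has come. C5-C6 stands at 20% of its change in bond order at the transition state, N2-H5 stands at 64% of its change in bond order and C5-H5 stands at 60% of its change in bond order. Along the path N2-H5 and C5-H5 change together, and along the path N2-H5 changes before C5-C6. On average the three forming and breaking bonds stand at 48% of their change in bond order at the transition state. The blind forecast that the transition state would be central holds: the saddle point is central.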